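Which bonds change, and between which named atoms, in the step `C[S@:3]([CH2:4][CH3:1])=[O:6]>>[CH2:1]=[CH2:4].C[S:3][OH:6]`?

As drawn, from left to right, this step is a sulfoxide syn elimination.

Sulfur S3 in the reactant `C[S@:3]([CH2:4][CH3:1])=[O:6]` carries three groups as drawn: a methyl group, the oxygen O6 by a double bond, and an ethyl group attached through its methylene carbon C4. The methyl end of that ethyl group is C1, which bears H1 and two other hydrogens and stands two bonds from S3. S3 is drawn as a stereocentre. In the step, H1 passes from C1 to O6: H1-C1 breaks and H1-O6 forms. C4-S3 breaks as well. C1-C4 rises to a double bond, and C1 and C4 leave as ethene, `[CH2:1]=[CH2:4]`. The other product, `C[S:3][OH:6]`, has S3 joined by single bonds to the methyl group and to O6, which carries the former H1.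

One level serves throughout, B3LYP-D3(BJ)/def2-SVP, and the energies are electronic; the structures are the gas-phase ones throughout, and a solvent model is laid on them in single-point calculations; a barrier is counted from the reactant at its lowest located minimum. This step's barrier stands at 24.4 kcal/mol in the gas phase and at 26.1 kcal/mol in a conductor-like polarizable continuum model of toluene; that makes a shift of +1.7 kcal/mol. With 106 steps of this class counted, the same change of medium shifts the barrier by +1.1 kcal/mol in the median, and by +0.4 kcal/mol to +1.6 kcal/mol in eight of ten; this step, itself counted, lies above that span. When a further step of the class is taken up, the barrier in the conductor-like model of toluene is estimated as the one in the gas phase plus 1.1 kcal/mol; the margin on that is 0.7 kcal/mol, the farthest that the span runs from its median; the margin is as wide as the shift scatters in the class and says nothing of a model's accuracy; more than half of the median shift is margin here (0.7 kcal/mol of 1.1 kcal/mol): the direction carries to a further step, the size much less so. This step's barrier by the rule is 24.4 kcal/mol plus 1.1 kcal/mol, which is 25.5 kcal/mol, while the conductor-like model of toluene gives 26.1 kcal/mol, and that leaves 0.6 kcal/mol, inside the margin; the barrier in the gas phase, left as it is, lies 1.7 kcal/mol from the value computed in the conductor-like model of toluene; a step past the span's end nearer the median may still be inside the margin, which goes by the longer side. A basis as small as def2-SVP describes oxidised sulfur poorly. With the geometries unchanged, a better level, ωB97M-V/def2-TZVP, gives this step a gas-phase barrier of 36.4 kcal/mol.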